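`CC[C@@:1]1(c2cc(F)cc(F)c2)[CH2:7][C:2](=O)[O:5]1>>CC[C:1](c1cc(F)cc(F)c1)=[CH2:7].O=[C:2]=[O:5]`

`CC[C@:1]1(c2ccccn2)[CH2:7][C:2](=O)[O:5]1>>CC[C:1](c1ccccn1)=[CH2:7].O=[C:2]=[O:5]`

As drawn, from left to right, either reaction is a loss of carbon dioxide from a beta-lactone ([2+2] cycloreversion to an alkene).

The single change between the two structures is the aryl group on C1: a 3,5-difluorophenyl ring in the 3,5-difluorophenyl member and a 2-pyridyl ring in the 2-pyridyl member. Each reactant is a four-membered lactone ring of three carbons and one oxygen. Around this ring, C1 is bonded to C7, C7 to C2, C2 to O5, and O5 to C1. C7 is a methylene carbon, and C2 is the carbonyl carbon, with its carbonyl oxygen outside the ring. C1 carries an ethyl group and the aryl group in addition to its two ring bonds. In both members, C7-C2 breaks and C1-O5 breaks, and no bond forms between atoms that are unbonded in the reactant. C7-C1 rises to a double bond, and O5-C2 rises to a double bond. The changed group is attached directly to C1, an atom that loses a bond. In the 3,5-difluorophenyl member, the two fluorines stand meta to the ring carbon bonded to C1. In the 2-pyridyl member, the ring nitrogen stands next to the ring carbon bonded to C1. The products of each reaction are carbon dioxide, which contains C2 and O5, and an alkene with a terminal methylene at C7 and with the ethyl group and the aryl group on C1.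

One set of geometries, from B3LYP-D3(BJ)/def2-SVP, serves both kinds of energy, and the harmonic frequencies come from there too; the two barriers have the same kind of zero: the reactant at its lowest located minimum; the level B3LYP-D3(BJ)/def2-SVP and the gas phase apply to every barrier here; a gap is called only where it is larger than 1.0 kcal/mol; for the free energies every molecule counts as an ideal gas at 1 atm and 298.15 K.

In electronic energy the calculation gives 34.0 kcal/mol for the 3,5-difluorophenyl member and 32.8 kcal/mol for the 2-pyridyl member, a gap of 1.2 kcal/mol with the 2-pyridyl member as the lower.

In free energy one finds a barrier of 30.6 kcal/mol for the 3,5-difluorophenyl member and of 30.2 kcal/mol for the 2-pyridyl member: 0.4 kcal/mol apart, and so too close to call.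

The change from electronic energy to free energy moves the 3,5-difluorophenyl member's barrier by -3.4 kcal/mol and the 2-pyridyl member's by -2.6 kcal/mol: the gap (the 2-pyridyl member's barrier less the 3,5-difluorophenyl member's) goes from -1.2 kcal/mol to -0.4 kcal/mol and so moves by 0.8 kcal/mol.

With 196 pairs of 106 reactions of this class counted, 3.1 kcal/mol is the median size of a barrier's move and 0.3 kcal/mol that of a gap's; eight of ten gaps move by 0.7 kcal/mol or less; counted over the 151 pairs whose gap is called in electronic energy: the same order in free energy in 142, the other order in none, too close to call in 9; the count takes in this pair too.

Where a further pair of the class comes in, the estimate of the gap in free energy is the gap in electronic energy, to within 0.7 kcal/mol in eight cases of ten; against a gap's 0.3 kcal/mol, a barrier's own median move is 3.1 kcal/mol: twice as much or more; what is counted is what the change of the kind of energy does to a pair's gap, not the error of the harmonic treatment.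

Worked on this pair: a move of 0.8 kcal/mol, beyond the allowance of 0.7 kcal/mol; and the order that is called in electronic energy cannot be called in free energy.

How often such an estimate holds was counted on some computed cases of the class; for further cases it may hold less often.

With the geometries unchanged, a better level, ωB97M-V/def2-TZVP, gives electronic barriers of 40.2 kcal/mol for the 3,5-difluorophenyl member and 40.1 kcal/mol for the 2-pyridyl member. By those values the two barriers are too close to rank.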